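Let us start with what we can draw. Both reactants are five-membered rings, `[O:1]=[C:5]1[O:6][C:9](c2ccccc2)=[C:2](C2OCCO2)[C:7]1=[O:10]` and `[O:1]=[C:5]1[O:6][C:9](c2ccccc2)=[C:2](F)[C:7]1=[O:10]`. Going round the ring, C9 carries the phenyl group, C7 and C5 carry the exocyclic oxygens O10 and O1, and O6 links C5 to C9. The one thing we change is the group on C2: a dioxolanyl group in one member, a fluorine atom in the other.

Now we write the step, `c1ccc([C:9]2=[C:2](C3OCCO3)[C:7](=[O:10])[C:5](=[O:1])[O:6]2)cc1>>[O+:1]#[C-:5].c1ccc([C:9](=[O:6])[C:2](C2OCCO2)=[C:7]=[O:10])cc1`. C5 leaves with O1 as carbon monoxide, and both O6-C5 and C5-C7 break. C7-C2 rises to a double bond, C2-C9 drops to a single bond, O6-C9 rises to a double bond, and O1-C5 rises to a triple bond. What stays behind is a ketene with a benzoyl group on C2, `[O:10]=[C:7]=[C:2]([C:9](=[O:6])c1ccccc1)C1OCCO1` in one member and `[O:10]=[C:7]=[C:2](F)[C:9](=[O:6])c1ccccc1` in the other. Our group therefore sits directly on a reacting atom, with C7 and C9 as its neighbours.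

From these structures the forecaster reasoned that C2 would take on ketene character in the transition state. It expected electron density to collect there. A fluorine atom on C2 should push its lone pairs against that density. The saturated acetal carbon of the dioxolanyl group was thought to donate into the emerging cumulene. The forecaster pictured that group gaining room as the ring opened. It expected the dioxolanyl member to have the lower barrier, and it guessed how wide the gap would be.

What follows is electronic energy at ωB97M-V/def2-TZVP on geometries from B3LYP-D3(BJ)/def2-SVP in the gas phase wherever nothing else is named, with each barrier counted from the reactant at its lowest located minimum. On the ordering of the two barriers, the blind forecast that the 1,3-dioxolan-2-yl member would have the lower barrier holds: the barrier in electronic energy above the reactant at its lowest located minimum at ωB97M-V/def2-TZVP//B3LYP-D3(BJ)/def2-SVP in the gas phase for the 1,3-dioxolan-2-yl member, 31.1 kcal/mol, is lower than that for the fluoro member, 33.7 kcal/mol. The blind forecast of 2.0 kcal/mol for the gap by which the 1,3-dioxolan-2-yl member would lie below the other, both barriers taken in electronic energy above the reactant at its lowest located minimum at ωB97M-V/def2-TZVP//B3LYP-D3(BJ)/def2-SVP in the gas phase, came out 0.6 kcal/mol too small, which counts as a hit. Passing from one group on C2 to the other, the barrier in electronic energy above the reactant at its lowest located minimum at ωB97M-V/def2-TZVP//B3LYP-D3(BJ)/def2-SVP in the gas phase of the fluoro member lies 2.6 kcal/mol above that of the 1,3-dioxolan-2-yl member.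

Now we look at each transition state. The bond orders are of Wiberg's kind, in the IAO basis, at B3LYP-D3(BJ)/def2-SVP. We begin with C5-C7, the bond at C7, the neighbour of C2. In the optimised structures, the share of its change in bond order that C5-C7 has made at the transition state of the 1,3-dioxolan-2-yl member, 64%, is smaller than that at the transition state of the fluoro member, 73%. Then we turn to O6-C5, the bond at the oxygen that C9 carries: the share of its change in bond order that O6-C5 has made at the transition state of the fluoro member, 85%, is larger than that at the transition state of the 1,3-dioxolan-2-yl member, 77%. For the pair, the mean share of their change in bond order that the two breaking bonds have made at the transition state of the fluoro member, 79%, is larger than that at the transition state of the 1,3-dioxolan-2-yl member, 70%.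

How evenly do the two bonds change? The synchronicity at the transition state of the 1,3-dioxolan-2-yl member, 0.91, and that at the transition state of the fluoro member, 0.92, are about the same. Where do these saddle points stand on the path? The transition state is late in both members.

Where does the step end? In the calculation, the reaction energy in electronic energy between the separate, relaxed molecules of the two sides at ωB97M-V/def2-TZVP//B3LYP-D3(BJ)/def2-SVP in the gas phase for the fluoro member, 23.7 kcal/mol, is higher than that for the 1,3-dioxolan-2-yl member, 15.3 kcal/mol. Last, we set the barriers beside those from the method that supplied the geometries: the barrier in electronic energy above the reactant at its lowest located minimum at B3LYP-D3(BJ)/def2-SVP in the gas phase for the fluoro member, 36.3 kcal/mol, is higher than that for the 1,3-dioxolan-2-yl member, 32.4 kcal/mol.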